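In `CC(=O)[C:2]#[N+:3][O-:8].CCOC(=O)[C:4]#[CH:6]>>CCOC(=O)[c:4]1[c:2](C(C)=O)[n:3][o:8][cH:6]1`, two bonds have to be made, C2-C4 and O8-C6, and none has to be broken outright. As drawn, from left to right, this step is a 1,3-dipolar cycloaddition of a nitrile oxide to an alkyne. On the left stands the nitrile oxide `CC(=O)[C:2]#[N+:3][O-:8]`: C2 is triple-bonded to N3, N3 carries the positive charge and is bonded to O8, and O8 carries the negative charge. C2 also bears an acetyl group, a ketone carbonyl with a methyl on it. Its partner `[CH:6]#[C:4]C(=O)OCC` is ethyl propiolate, an alkyne whose C4 carries the ethyl ester group and whose C6 carries one hydrogen. On the right stands `CCOC(=O)[c:4]1[cH:6][o:8][n:3][c:2]1C(C)=O`, an isoxazole, a ring of five atoms. The new bond C2-C4 joins the nitrile oxide carbon to the ester-bearing alkyne carbon. The new bond O8-C6 joins the oxygen to the alkyne carbon with the hydrogen. C2-N3, triple on the left, is drawn double on the right, and C4-C6, triple on the left, is drawn double on the right too. N3 and O8 carry no formal charge in the product. The acetyl group on C2 and the ester group on C4 stand on neighbouring ring atoms. The energies are electronic, in the gas phase; one set of geometries, optimised at B3LYP-D3(BJ)/def2-SVP, serves both levels; by reaction energy is meant the difference between the separate, relaxed molecules of the two sides. This step's reaction energy is -79.1 kcal/mol at B3LYP/def2-SVP and -85.4 kcal/mol at B3LYP-D3(BJ)/def2-SVP: a shift of -6.3 kcal/mol. Over 231 counted steps of this class, the same change of level shifts the reaction energy by -7.0 kcal/mol in the median, by -8.5 kcal/mol to -5.4 kcal/mol in eight of ten; this step, one of those counted, lies inside that span. For a further step of this class, the reaction energy at B3LYP-D3(BJ)/def2-SVP is estimated as the one at B3LYP/def2-SVP less 7.0 kcal/mol, with a margin of 1.6 kcal/mol (how far the span above reaches from its median); such a margin covers the move from one level to the other and says nothing of the error left at the second. Worked on this step, -79.1 kcal/mol less 7.0 kcal/mol makes -86.1 kcal/mol; the value computed at B3LYP-D3(BJ)/def2-SVP is -85.4 kcal/mol, 0.7 kcal/mol away, inside the margin.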